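Here are the bonds to be made and broken, as the reaction is drawn: `C/[C:4](C1CC1)=[S+:1]\[O-:7].COC(=O)[CH:5]=[CH2:8]>>COC(=O)[C@@H:5]1[O:7][S:1][C@:4](C)(C2CC2)[CH2:8]1`. As drawn, from left to right, this step is a 1,3-dipolar cycloaddition of a sulfine (a thiocarbonyl oxide) to an alkene. The two partners are the sulfine `C/C(=[S+]\[O-])C1CC1` and the alkene `C=CC(=O)OC`, and the product is `COC(=O)[C@H]1C[C@@](C)(C2CC2)SO1`.

Two bonds form: C4-C8 and O7-C5. Nothing is cut outright. C4-S1 drops to a single bond, and C8-C5 drops to a single bond. S1-O7 is drawn as a single bond on both sides of the arrow. It carries formal charges on the left, positive on S1 and negative on O7, and the product is drawn with none.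

Now for what sits at the reacting atoms. In the sulfine, C4 is the carbon of the carbon-sulfur double bond, and it has no hydrogen. It bears a methyl group and a cyclopropyl ring. S1 stands in the middle of the three-atom chain C4, S1, O7, and O7 is the open end of that chain. On the alkene, C8 is the plain methylene end, with two hydrogens and nothing else. C5 carries one hydrogen and the methyl ester group, attached through its carbonyl carbon.

The drawing pairs the ends of the two partners in one way: C4 goes to the methylene end C8, and O7 goes to C5, the carbon with the ester group. Walk round the product and the ring reads C5, O7, S1, C4, C8 and back to C5. That is five atoms: three carbons, one sulfur and one oxygen. In that ring C4 is bonded to S1, C8, the methyl carbon and a carbon of the cyclopropyl ring. C5 is bonded to O7, C8 and the ester carbon, and it keeps its hydrogen. C8 is a methylene between C4 and C5, and S1 has just two neighbours, C4 and O7. The cyclopropyl ring and the ester group come through unopened and unchanged. C4 and C5 are both stereocentres in the product, and the drawing fixes both.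

At the saddle point the reacting atoms form a ring of five atoms, and the shape there is endo, with the ester carbonyl group s-cis to the reacting C8-C5 double bond. How far have C4-C8 and O7-C5 come by that point?

A bond's progress is the share made of its change in Wiberg bond order from end to end of the path; the energies, electronic, in the gas phase, at B3LYP-D3(BJ)/def2-SVP, count from the complex of the two partners. 18.9 kcal/mol up to the saddle point, -25.6 kcal/mol from end to end of the path. The saddle point has C4-C8 at 2.10 Å (bond order 0.46) and O7-C5 at 2.27 Å (bond order 0.25). The 299 steps of its class, computed alike, have a median of 37% for how far the two forming bonds have come at the saddle point, and eight of ten lie between 33% and 39%; here it is 36% on the mean: this step lies inside that span. Up to a reaction energy of -30.6 kcal/mol, their median, these steps make up the more downhill half, with saddle points at a median of 36%; the other half at 38%: in this class the bonds have come less far at the saddle points of the more downhill steps; this step is of the less downhill half. Three classes, computed alike and ordered by their median reaction energies, each with that median and, behind it, the median of how far the bonds have come at its saddle points: 118 steps of the kind a 1,3-dipolar cycloaddition of a nitrile oxide to an alkyne: -76.2 kcal/mol, 18%; this step's own class, 299 steps: -30.6 kcal/mol, 37%; 90 steps of the kind a retro-Diels-Alder loss of an alkyne from a 7-oxanorbornadiene to a furan: +11.2 kcal/mol, 60%. Within 4 points of the median of this step's class: there lie eight of ten or more of its steps, and so much a next step of the class has to allow for; less far the more downhill that next step is. A basis as small as def2-SVP describes oxidised sulfur poorly. With the geometries unchanged, a better level, ωB97M-V/def2-TZVP, gives this step a barrier of 26.0 kcal/mol and a reaction energy of -22.7 kcal/mol. At ωB97M-V/def2-TZVP the median reaction energy for this step's class would be about -27 kcal/mol in place of -30.6 kcal/mol.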